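The question: what does the transition state of the step `CC[C:2](=[O:3])/[CH:9]=[C:7](/C)[O:5][C:6](=O)c1cccc(F)c1>>CC/[C:2]([O:3][C:6](=O)c1cccc(F)c1)=[CH:9]/[C:7](C)=[O:5]` look like, and how high is its barrier?

The forecaster could see these structures, the bonds that change, the level and the medium; it could see no number of the calculation. As drawn, from left to right, this step is a 1,5-shift of an acyl group between the two oxygens of an enol ester of a 1,3-dicarbonyl compound. In the reactant the fluorobenzoyl group sits on O5 through its carbonyl carbon C6. O5 is bonded to C7, which carries a methyl group and is double-bonded to C9. C9 is bonded to C2, which carries an ethyl group and the ketone oxygen O3. In the product the same group sits on O3, the double bond lies between C2 and C9, and O5 is the ketone oxygen on C7. So O3-C6 forms and O5-C6 breaks. C2-C9 rises to a double bond, C7-O5 rises to a double bond, O3-C2 drops to a single bond and C9-C7 drops to a single bond. C6 is the atom that the two changing bonds share, and its aryl ring and its carbonyl oxygen stay on it as drawn.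

The forecaster reasoned that the conjugated framework would hold O3 and O5 near each other. It reasoned that O3 would attack C6 as O5-C6 lengthened, and that C6 would pass through a flattened arrangement bridged by both oxygens. The forecaster thought that no high-energy intermediate would be needed. It expected the meta fluorine to make C6 a somewhat better acceptor and to help hold the barrier down. The forecaster argued that the lack of a strong driving force and partly broken carbonyl conjugation at the saddle point would set the height of the barrier. The forecaster assumed that the ethyl group on C2 and the methyl group on C7 would leave reactant and product close in energy. It concluded that the saddle point would be central. It expected partial bonds of similar length, with forming O3-C6 slightly longer than breaking O5-C6.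

How long are the two partial bonds at the saddle point? On the reactant side stands an O5-C6 distance of 1.38 Å at the reactant end of the path. On the product side stands an O3-C6 distance of 1.38 Å at the product end of the path. Between these ends the optimised saddle point has an O3-C6 distance of 1.71 Å at the transition state. The forecast of 1.95 Å for O3-C6 came out 0.24 Å too long. Its partner at C6 has an O5-C6 distance of 1.71 Å. As to the bond that breaks, the forecast of 1.90 Å for O5-C6 came out 0.19 Å too long. O3-C6 at the transition state, 1.71 Å, and O5-C6, 1.71 Å, are about the same.

How far has each bond come there? The bond orders are of Wiberg's kind, in the IAO basis and the charges are IAO charges, at B3LYP-D3(BJ)/def2-SVP. The two bonds at C6 have an O3-C6 bond order of 0.50 at the transition state and an O5-C6 bond order of 0.51. Around C2 the saddle point has a C2-C9 bond order of 1.36 and an O3-C2 bond order of 1.38. Around C7 stand a C9-C7 bond order of 1.36 and a C7-O5 bond order of 1.38. O3-C6 stands at 51% of its change in bond order, and O5-C6 stands at 49% of its change in bond order. On average the two forming and breaking bonds stand at 50% of their change in bond order. Set side by side, O3-C6 and O5-C6 give a synchronicity of 0.99 at the transition state. The blind forecast that the transition state would be central holds: the saddle point is central.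

What do the charges around C6 do? The calculation pairs a charge of -0.43 e on O3 at the reactant end of the path with a charge of -0.38 e on O3 at the transition state. For the other oxygen the pair is a charge of -0.33 e on O5 at the reactant end of the path and a charge of -0.38 e on O5 at the transition state. At the carbon between them the pair is a charge of 0.53 e on C6 at the reactant end of the path and a charge of 0.53 e on C6 at the transition state. The path runs in one stage, and along the path O3-C6 and O5-C6 change together.

How high is the path? Unless something else is named, an energy here is a free energy (harmonic, 1 M) at ωB97M-V/def2-TZVP on geometries from B3LYP-D3(BJ)/def2-SVP in the gas phase, and a barrier is counted from the minimum at the reactant end of the path. The step comes with a reaction energy of 0.6 kcal/mol in free energy (harmonic, 1 M) between the minima at the two ends of the path at ωB97M-V/def2-TZVP//B3LYP-D3(BJ)/def2-SVP in the gas phase. Going from the gas phase to the SMD (solvation model based on density) continuum model of toluene at B3LYP-D3(BJ)/def2-SVP, in electronic energy, moves the barrier, counted from the reactant at its lowest located minimum, by 0.1 kcal/mol, which counts as about the same. Going from the gas phase to the SMD (solvation model based on density) continuum model of acetonitrile at B3LYP-D3(BJ)/def2-SVP, in electronic energy, moves the barrier, counted from the reactant at its lowest located minimum, by 0.2 kcal/mol, which counts as about the same. With the saddle point and the minima on both sides kept as optimised at B3LYP-D3(BJ)/def2-SVP, the barrier in free energy (harmonic, 1 M) above the minimum at the reactant end of the path in the gas phase comes to 15.2 kcal/mol at B3LYP-D3(BJ)/def2-SVP, 14.7 kcal/mol at B3LYP/6-31G(d), 18.2 kcal/mol at M06-2X/6-311+G(d,p), 18.5 kcal/mol at M06-2X/def2-TZVP and 16.0 kcal/mol at ωB97M-V/def2-TZVP. The blind forecast of 24.0 kcal/mol for the barrier in free energy (harmonic, 1 M) above the minimum at the reactant end of the path at ωB97M-V/def2-TZVP//B3LYP-D3(BJ)/def2-SVP in the gas phase came out 8.0 kcal/mol too high.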